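Two bonds have to be made in `O=[C:1]=[C:3](F)F.C[C:5]#[C:9]C#N>>C[C:5]1=[C:9](C#N)[C:1](=O)[C:3]1(F)F`: C3-C5 and C1-C9 form, and nothing breaks outright. C3-C1 drops to a single bond, and the triple bond between C5 and C9 ends up as the double bond of the ring. The product `CC1=C(C#N)C(=O)C1(F)F` is a four-membered ring ketone with two fluorines on the carbon next to the carbonyl.

A second reaction keeps all of this and swaps one group. In `C[C:5]#[C:9]C#N` C9 carries a cyano group; in `C[C:5]#[C:9]C1OCCO1` the same carbon carries a 1,3-dioxolan-2-yl group, joined through the ring carbon between the two oxygens. C9 gains a new bond to C1, and the changed group sits right on that reacting atom. C5, at the other end of the triple bond, carries a methyl group in both.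

As a chemist planning this, I want to know three things. How high is the barrier with each group? How far has each new bond come at the transition state? Where does the charge sit on the reacting carbons?

Energies come first. What follows is electronic energy at ωB97M-V/def2-TZVP on geometries from B3LYP-D3(BJ)/def2-SVP in the gas phase, with each barrier counted from the complex of the two partners, wherever nothing else is named. With the swap at C9, from the cyano member to the 1,3-dioxolan-2-yl member the barrier in electronic energy above the complex of the two partners at ωB97M-V/def2-TZVP//B3LYP-D3(BJ)/def2-SVP in the gas phase goes down by 6.6 kcal/mol, from 16.1 kcal/mol to 9.5 kcal/mol.

Now the two transition states, bond by bond. By bond order is meant the Wiberg bond order in the IAO basis, by charge the IAO charge, at B3LYP-D3(BJ)/def2-SVP. Start at C9, where the group was changed: how far has C1-C9 come? In the calculation, the share of its change in bond order that C1-C9 has made at the transition state of the 1,3-dioxolan-2-yl member, 31%, is smaller than that at the transition state of the cyano member, 38%. Then the bond at the methyl end: the share of its change in bond order that C3-C5 has made at the transition state of the cyano member, 13%, is larger than that at the transition state of the 1,3-dioxolan-2-yl member, 7%. Which bond is further along within each member? At the transition state of the cyano member, C3-C5 is less advanced than C1-C9, and at the transition state of the 1,3-dioxolan-2-yl member, C1-C9 is further along than C3-C5. Placed on the whole path, the transition state is early in both members. At the product end of the path, the reaction energy in electronic energy between the minima at the two ends of the path at ωB97M-V/def2-TZVP//B3LYP-D3(BJ)/def2-SVP in the gas phase for the cyano member, -68.0 kcal/mol, is higher than that for the 1,3-dioxolan-2-yl member, -70.3 kcal/mol.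

Now the charges on the reacting carbons. The two members are about the same in the charge on C1 and the charge on C9, all at the transition state. The two carbons that carry the new C3-C5 bond remain. For the carbon bearing the fluorines, the charge on C3 at the transition state of the cyano member, 0.39 e, is more positive than that at the transition state of the 1,3-dioxolan-2-yl member, 0.36 e. At the methyl end, the charge on C5 at the transition state of the cyano member, 0.13 e, is more positive than that at the transition state of the 1,3-dioxolan-2-yl member, 0.07 e.

And the charge on C5 against the barrier in this pair?

In this pair the lower barrier in electronic energy above the complex of the two partners at ωB97M-V/def2-TZVP//B3LYP-D3(BJ)/def2-SVP in the gas phase goes with the less positive charge on C5 at the transition state.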